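`CN(C)C(=O)[C@]1(C)C[C@H:3]2[C:5](=O)[O:9][C@@H:8]1[CH:2]=[CH:6]2>>O=[C:5]=[O:9].CN(C)C(=O)[C@]1(C)C[CH:3]=[CH:6][CH:2]=[CH:8]1`

`C[C@]1(c2ccc(F)cc2)C[C@@H:3]2[C:5](=O)[O:9][C@H:8]1[CH:2]=[CH:6]2>>O=[C:5]=[O:9].C[C@]1(c2ccc(F)cc2)C[CH:3]=[CH:6][CH:2]=[CH:8]1`

One class holds both reactions shown: taken from left to right as drawn, either one is a retro-Diels-Alder loss of carbon dioxide from the bicyclic adduct of a 2-pyrone and an alkene.

The dimethylcarbamoyl member and the 4-fluorophenyl member differ in one group: a dimethylcarbamoyl group in the one, a 4-fluorophenyl group in the other. The left-hand side of each reaction holds one molecule, a bicyclic adduct. Its bridgehead atoms are C3 and C8, and three bridges of two atoms each join them. One bridge is the alkene unit, with C6 bonded to C3 and C2 bonded to C8. The second is the ester bridge, with C5 bonded to C3 and O9 bonded to C8. The third consists of a methylene carbon bonded to C3 and a quaternary carbon bonded to C8. The right-hand side of each reaction holds two molecules. One is carbon dioxide, built from C5, O9 and the carbonyl oxygen on C5. The other is a cyclohexadiene, a ring of six carbon atoms. In both members, C3-C5 breaks and C8-O9 breaks. On the right-hand side, C3-C6 rises to a double bond, C2-C8 rises to a double bond and C5-O9 rises to a double bond, while C2-C6 drops to a single bond. On each side the changed group is attached to the quaternary carbon, and that carbon is bonded to C8, an atom whose bonds change. The methylene carbon separates the quaternary carbon from C3.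

One definition serves both members: right-hand side less left-hand side, taken between the separate, relaxed molecules of the two sides; the reaction energies compared are electronic ones, from the single level B3LYP-D3(BJ)/def2-SVP; in the solvent model no structure is relaxed again: reactants and products stand as optimised in the gas phase; a difference of 1.0 kcal/mol or less is too close to call; above that, the lower reaction energy is the more negative or less positive one. Taken in the gas phase, the reaction energy is -2.4 kcal/mol in the dimethylcarbamoyl member's case and -4.2 kcal/mol in the 4-fluorophenyl member's; the difference comes to 1.8 kcal/mol, and the lower value belongs to the 4-fluorophenyl member. In a conductor-like polarizable continuum model of acetonitrile the reaction energy of the dimethylcarbamoyl member is 0.7 kcal/mol and that of the 4-fluorophenyl member -0.2 kcal/mol, 0.9 kcal/mol from each other: no lower member is named. On paper, the 4-fluorophenyl member's reaction forwards and the dimethylcarbamoyl member's backwards add up to an exchange, whose energy is the 4-fluorophenyl member's reaction energy less the dimethylcarbamoyl member's. The step from the gas phase to the conductor-like model of acetonitrile changes the reaction energy of the dimethylcarbamoyl member by +3.1 kcal/mol and that of the 4-fluorophenyl member by +4.0 kcal/mol; that takes the difference from -1.8 kcal/mol to -0.9 kcal/mol: a change of 0.9 kcal/mol. For 107 counted pairs from 109 reactions of the class, a pair's difference changes by a median of 0.5 kcal/mol, against 3.6 kcal/mol for a reaction energy alone, both as sizes; in eight pairs out of ten the change is 0.9 kcal/mol or less; of 50 pairs with a lower member in the gas phase, that member is still the lower in the conductor-like model of acetonitrile in 41, the other one in none, and the call is too close in 9; this pair is one of the pairs counted for the class. For one more pair from the class, take the difference in the conductor-like model of acetonitrile to be its value in the gas phase: within 0.9 kcal/mol of that value eight times out of ten; of the 50 ranked pairs the ranking survives in 41; for a single reaction energy the median shift is 3.6 kcal/mol: at least twice a difference's 0.5 kcal/mol; the counts compare one setting with the other and give no verdict on the continuum model. This pair: a change of 0.9 kcal/mol in the difference, within the 0.9 kcal/mol that covers eight pairs in ten; in the gas phase the lower reaction energy belongs to the 4-fluorophenyl member; in the conductor-like model of acetonitrile the call is too close.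

How often such an estimate holds was counted on some computed cases of the class; for further cases it may hold less often.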